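Consider the reactant end of the path, before any bond has started to change. As drawn, the step is `CCC[C:8]1=[C:4](C)[CH2:6][CH:3]=[CH:7][CH2:1]1>>CCC[c:8]1[c:4](C)[cH:6][cH:3][cH:7][cH:1]1.[H][H]`. The reactant is `CCCC1=C(C)CC=CC1`, and the products are the arene `CCCc1ccccc1C` and dihydrogen `[H][H]`. As drawn, from left to right, this step is a loss of dihydrogen from a cyclohexa-1,4-diene to an arene.

The reactant is a six-membered carbon ring, whose atoms run C8, C4, C6, C3, C7, C1 and back to C8. Two double bonds are drawn in it, C4-C8 and C7-C3. The two remaining ring carbons, C6 and C1, each bear two hydrogens. One hydrogen on C6 is here called H6, and one on C1 is called H1. The second hydrogen on each of these carbons stays in place and ends as a ring hydrogen of the arene. C6 and C1 stand opposite each other in the ring, with two ring atoms between them on either way round: C4 and C8 on one side, C3 and C7 on the other.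

Two groups sit on the ring. C8 bears a propyl group and C4 a methyl group, one at each end of the drawn double bond C4-C8. C3 and C7 bear one hydrogen each. C6 has the methyl-bearing C4 on one side and C3 on the other, while C1 has the propyl-bearing C8 on one side and C7 on the other.

One new bond forms, H6-H1, between two hydrogens that sit on different carbons in the reactant. Two bonds break, H6-C6 and C1-H1. The ring keeps its six atoms, and the propyl and methyl groups stay on C8 and C4, which are neighbouring carbons of the arene. The remaining changes within the ring are changes of bond order. C6-C4, C6-C3, C8-C1 and C1-C7, drawn as single bonds in the reactant, gain double-bond character. C4-C8 and C7-C3, drawn as double bonds there, become bonds of the arene ring, and their order goes down. In the arene, each of C6, C3, C7 and C1 carries one hydrogen.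

A bond's progress is the share made of its change in Wiberg bond order from end to end of the path; the energies, electronic, in the gas phase, at B3LYP-D3(BJ)/def2-SVP, count from the minimum at the reactant end of the path. This step's barrier is 45.3 kcal/mol and its reaction energy -2.7 kcal/mol. The saddle point has H6-H1 at 1.03 Å (bond order 0.43), H6-C6 at 1.50 Å (bond order 0.46) and C1-H1 at 1.51 Å (bond order 0.45). 48%: so far, on the mean, the three forming and breaking bonds have come at the saddle point; over 92 steps of the class, computed alike, the median is 48%, and the middle eight tenths run from 46% to 48%: this step lies at the upper edge of that span, within a point of its end. Halved at the median of their reaction energies, -2.5 kcal/mol, these steps show a median of 47% at the saddle points of the more downhill half and of 48% in the other half: within a point of each other: in this class the two halves do not part; this step is of the more downhill half. Three classes, computed alike and ordered by their median reaction energies, each with that median and, behind it, the median of how far the bonds have come at its saddle points: 65 steps of the kind a 1,5-electrocyclisation of a C-vinyl nitrile ylide: -42.9 kcal/mol, 25%; 32 steps of the kind a 1,3-dipolar cycloaddition of a nitrone to a thiocarbonyl group: -15.2 kcal/mol, 34%; this step's own class, 92 steps: -2.5 kcal/mol, 48%. Within 2 points of the median of this step's class: there lie eight of ten or more of its steps, and so much a next step of the class has to allow for.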